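`CO[C:7]1=[C:11](C)[C@H:6]2[CH:9]=[C:5](C)[C@@H:8]1[C:1](=O)[O:10]2`

Take the bonds C8-C1 and C6-O10 in this reaction: `CO[C:7]1=[C:11](C)[C@H:6]2[CH:9]=[C:5](C)[C@@H:8]1[C:1](=O)[O:10]2>>CO[c:7]1[cH:8][c:5](C)[cH:9][cH:6][c:11]1C.O=[C:1]=[O:10]`. As drawn, from left to right, this step is a retro-Diels-Alder loss of carbon dioxide from the bicyclic adduct of a 2-pyrone and an alkyne. What becomes of those two bonds? Both break, and no bond forms between atoms that stand apart on the reactant side. What is the molecule on the left? It is `CO[C:7]1=[C:11](C)[C@H:6]2[CH:9]=[C:5](C)[C@@H:8]1[C:1](=O)[O:10]2`, a six-membered carbon ring of C5, C9, C6, C11, C7 and C8, spanned across C6 and C8 by a two-atom ester bridge of C1 and O10. C6 and C8 are the bridgeheads, and each carries one hydrogen. You find a methoxy group on C7, a methyl group on each of C11 and C5, and a hydrogen on C9. The ring has two drawn double bonds, C7-C11 and C5-C9. What stands on the right? Two molecules: `CO[c:7]1[cH:8][c:5](C)[cH:9][cH:6][c:11]1C`, a benzene ring bearing the methoxy group and both methyl groups, and `O=[C:1]=[O:10]`, carbon dioxide, built from C1, O10 and the carbonyl oxygen. Which other bonds change? In carbon dioxide, O10-C1 rises to a double bond. In the benzene ring, C8-C5, C8-C7, C9-C6 and C6-C11 gain double-bond character, while C5-C9 and C7-C11 become ring bonds of the benzene ring. Each reaction energy is the difference between the separate, relaxed molecules of the two sides: what the product side has, less what the reactant side has; the class is one in which one molecule becomes two; everything here is at B3LYP-D3(BJ)/def2-SVP in the gas phase, the geometries and harmonic frequencies too. The electronic reaction energy of this step, -47.0 kcal/mol, becomes -49.2 kcal/mol with zero-point energy: the correction amounts to -2.2 kcal/mol. Zero-point energy is what vibrations hold even at absolute zero; where one molecule splits, some of its vibrations turn into translation and rotation of the two parts, which takes from the product side's zero-point energy. Leaving the class aside and counting all 8,144 computed steps in which one molecule becomes two, none larger than 24 non-hydrogen atoms, the median correction is -3.8 kcal/mol, four in five from -5.0 kcal/mol to -2.4 kcal/mol; for any such step of a class not counted here: take 3.8 kcal/mol off its electronic reaction energy; margin 1.4 kcal/mol. The 367 steps counted for this class have their median correction at -2.1 kcal/mol, and four in five of the corrections lie between -2.4 kcal/mol and -1.6 kcal/mol; this step lies inside that range. For a further step of the class: take 2.1 kcal/mol off its electronic reaction energy to obtain the one with zero-point energy; margin 0.5 kcal/mol, as far as that range reaches from the median; such a margin covers the correction alone and says nothing of how accurate either reaction energy is. The coarser rule, worked on this step, gives -50.8 kcal/mol where the calculation has -49.2 kcal/mol: 1.6 kcal/mol apart, outside the coarser rule's margin of 1.4 kcal/mol. The class's rule yields -47.0 kcal/mol less 2.1 kcal/mol, that is -49.1 kcal/mol, and leaves 0.1 kcal/mol to the computed -49.2 kcal/mol: inside the class's margin of 0.5 kcal/mol; here the class's rule comes nearer.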